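`c1ccc([N+:1](=[CH2:4])[O-:3])cc1.FC(F)(F)C[C:8]#[CH:9]`

The bonds to make are C4-C9 and O3-C8, as drawn here: `c1ccc([N+:1](=[CH2:4])[O-:3])cc1.FC(F)(F)C[C:8]#[CH:9]>>FC(F)(F)C[C:8]1=[CH:9][CH2:4][N:1](c2ccccc2)[O:3]1`. As drawn, from left to right, this step is a 1,3-dipolar cycloaddition of a nitrone to an alkyne. No bond is drawn as lost outright. C4-N1 drops to a single bond, and C8-C9 goes from a triple bond to a double bond.

Look at what each molecule brings. In the nitrone, C4 is a bare methylene end, double-bonded to N1. N1 carries the phenyl ring and a formal plus, and O3, tied to N1, carries a formal minus. In the alkyne, C9 is the end carbon with its one hydrogen, and C8 holds a methylene that leads on to the trifluoromethyl group. So C4 has to reach C9, and O3 has to reach C8.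

The product holds a five-membered ring. Going round it, the atoms are N1, O3, C8, C9 and C4. The phenyl ring stays on N1, the side chain stays on C8, C9 keeps its hydrogen, and C4 keeps both of its hydrogens. In the drawing, N1 and O3 end up neutral.

What I want from the calculation, as someone who has to run this, is the height of the hump and where on the way it sits. For the numbers to come, unless the sentence names something else, read every energy as electronic energy at B3LYP-D3(BJ)/def2-SVP in the gas phase and every barrier as measured from the complex of the two partners. Also, by bond order is meant the Wiberg bond order in the IAO basis, by charge the IAO charge.

How far apart do C4 and C9 stand on the climb, how far apart O3 and C8, and what is the energy there? At 25% of the stretch of the path in which the bonds change, the electronic energy at B3LYP-D3(BJ)/def2-SVP in the gas phase is 11.1 kcal/mol above the complex of the two partners, with C4-C9 at 2.41 Å (bond order 0.16), O3-C8 at 2.35 Å (0.13).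

Where along the making of C4-C9 and O3-C8 does the transition state lie? The transition state comes at 39% of the stretch of the path in which the bonds change. How high is the transition state that closes C4-C9 and O3-C8? The calculation gives a 12.9 kcal/mol barrier in electronic energy above the complex of the two partners at B3LYP-D3(BJ)/def2-SVP in the gas phase, beside a 15.1 kcal/mol barrier in electronic energy above the complex of the two partners at ωB97M-V/def2-TZVP//B3LYP-D3(BJ)/def2-SVP in the gas phase. How far have the two forming bonds come there? The two forming bonds have made 29% of their change in bond order at the transition state, on average: by that measure (under 40% early, over 60% late) it is early; where it lies on the way, in per cent of the stretch, is another measure.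

Look again at C4-C9 and O3-C8 on the way down from the transition state. At 50% of the stretch of the path in which the bonds change, the electronic energy at B3LYP-D3(BJ)/def2-SVP in the gas phase is 10.9 kcal/mol above the complex of the two partners, with C4-C9 at 2.03 Å (bond order 0.53), O3-C8 at 2.10 Å (0.39). From the point at 50% of that stretch the energy has 57.3 kcal/mol yet to fall to the minimum at the product end of the path. The step has a reaction energy of -46.4 kcal/mol in electronic energy between the minima at the two ends of the path at B3LYP-D3(BJ)/def2-SVP in the gas phase.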